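`Fc1ccc([C@H:1]2[CH:5]=[CH:9][S:8]2)cc1>>Fc1ccc(/[CH:1]=[CH:5]/[CH:9]=[S:8])cc1`

`Fc1c(F)c(F)c([C@@H:1]2[CH:5]=[CH:9][S:8]2)c(F)c1F>>Fc1c(F)c(F)c(/[CH:1]=[CH:5]/[CH:9]=[S:8])c(F)c1F`

Each of the two reactions drawn here, read from left to right, is a four-electron ring opening of a 2H-thiete.

The single change in constitution between the two: the aryl group on C1. In the 4-fluorophenyl member that ring carries one fluorine, para to the ring carbon bonded to C1, plus four hydrogens; in the pentafluorophenyl member all five free ring positions carry fluorine. Everything else in the drawings is common to both, except that the reactants are drawn with opposite configurations at C1, which has no bearing on the barriers. Each reactant is a four-membered ring of C1, C5, C9 and S8: three carbons and one sulfur. C1 is the saturated ring carbon, with one hydrogen and the aryl group on it, and it is bonded to S8 and C5. C5 and C9 share the ring double bond, and C9 is bonded to S8.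

Bond changes, for both members at once: S8-C1 breaks and the ring opens. C5-C1 rises to a double bond, C9-C5 drops to a single bond, and S8-C9 rises to a double bond.

Note where the varied group stands: the aryl group is attached directly to C1, an atom that loses a bond, and the fluorines are on that aryl ring, with none on a reacting atom. Each product is an open-chain thioaldehyde: the aryl group on C1, a trans double bond from C1 to C5, then C9 with its double bond to S8.

Two barriers that lie 1.0 kcal/mol or less apart count as too close to call; the kind of energy and the medium stay the same throughout: electronic energy, in the gas phase; both members' barriers are counted from the reactant at its lowest located minimum; no structure is optimised anew for either level: the geometries are those of B3LYP-D3(BJ)/def2-SVP.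

At B3LYP-D3(BJ)/def2-SVP the calculation gives 14.0 kcal/mol for the 4-fluorophenyl member and 15.9 kcal/mol for the pentafluorophenyl member: the 4-fluorophenyl member has the lower barrier, by 1.9 kcal/mol.

The 4-fluorophenyl member's barrier stands at 13.7 kcal/mol and the pentafluorophenyl member's at 15.7 kcal/mol at B3LYP-D3(BJ)/def2-TZVP, a gap of 2.0 kcal/mol with the 4-fluorophenyl member as the lower.

The barriers move by -0.3 kcal/mol for the 4-fluorophenyl member and by -0.2 kcal/mol for the pentafluorophenyl member between B3LYP-D3(BJ)/def2-SVP and B3LYP-D3(BJ)/def2-TZVP; taken as the pentafluorophenyl member's barrier less the 4-fluorophenyl member's, the gap is +1.9 kcal/mol at B3LYP-D3(BJ)/def2-SVP and +2.0 kcal/mol at B3LYP-D3(BJ)/def2-TZVP, a move of 0.1 kcal/mol.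

Across 114 counted pairs of 91 reactions in this class, barriers move by 0.2 kcal/mol in the median, gaps by 0.3 kcal/mol, each taken without its sign; in eight of ten pairs the gap moves by 0.6 kcal/mol at most; where the gap is called at B3LYP-D3(BJ)/def2-SVP, in 72 pairs, the order holds at B3LYP-D3(BJ)/def2-TZVP in 66, turns in none and is too close to call in 6; the count takes in this pair too.

For a further pair of this class, take the gap at B3LYP-D3(BJ)/def2-SVP as the estimate of the gap at B3LYP-D3(BJ)/def2-TZVP, usually to within 0.6 kcal/mol; a barrier by itself moves by 0.2 kcal/mol in the median, no further than a gap (0.3 kcal/mol); these numbers leave aside how near either level comes to the truth.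

For this pair the gap's move is 0.1 kcal/mol: within the 0.6 kcal/mol that covers eight cases of ten; and the order stands: the lower barrier is the 4-fluorophenyl member's at B3LYP-D3(BJ)/def2-SVP and at B3LYP-D3(BJ)/def2-TZVP.

How often such an estimate holds was counted on some computed cases of the class; for further cases it may hold less often.

On the same geometries the more reliable ωB97M-V/def2-TZVP gives barriers of 21.6 kcal/mol for the 4-fluorophenyl member and 23.5 kcal/mol for the pentafluorophenyl member.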